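Bonds to make and break in `CC(C)[C:4]1=[CH:9][CH2:7][N:2]=[N:5][C@H:6]1C>>CC(C)/[C:4]([CH:9]=[CH2:7])=[CH:6]/C.[N:2]#[N:5]`: C7-N2 and C6-N5 are the two that break. The step drawn here, read from left to right, is a retro-Diels-Alder loss of dinitrogen from a 3,6-dihydropyridazine to a diene.

Now atom by atom, so that I can rebuild this from the drawing alone. The reactant, `CC(C)[C:4]1=[CH:9][CH2:7][N:2]=[N:5][C@H:6]1C`, is a six-membered ring of four carbons and two nitrogens. Going round, it reads C4, C9, C7, N2, N5, C6 and back to C4. Two of the ring bonds are drawn double: C9-C4 and N5-N2. The other four are drawn single.

What sits where: C4 carries the isopropyl group and no hydrogen. C9 carries one hydrogen and no other group. C7 is a methylene carbon with two hydrogens. C6 carries a methyl group and one hydrogen, and it is the one stereocentre of the reactant as drawn. N2 and N5 carry nothing beyond their ring neighbours. Note the difference between the two breaking bonds: C7-N2 ends at the methylene carbon, C6-N5 at the carbon with the methyl group. The isopropyl group stands on C4, the ring neighbour of C6, and C9 lies between C4 and C7.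

The products: N2 and N5 leave as `[N:2]#[N:5]`, and N5-N2 rises to a triple bond. The four carbons stay joined as the chain C7, C9, C4, C6 in the diene `CC(C)/[C:4]([CH:9]=[CH2:7])=[CH:6]/C`. C7-C9 rises to a double bond, C4-C6 rises to a double bond, and C9-C4 drops to a single bond.

Bookkeeping: nothing forms between atoms that were unbonded in the reactant, and no hydrogen moves. C7 ends as a methylene end with its two hydrogens, C9 and C6 keep one each, and C4 keeps the isopropyl group. C6 keeps its methyl group, and its stereocentre is gone. The C4-C6 double bond is drawn with a defined configuration. One ring molecule goes in, and two open molecules come out.

How far a bond has come means the share that it has made of its change in Wiberg bond order between the path's two ends; energies are electronic, at B3LYP-D3(BJ)/def2-SVP, in the gas phase, counted from the minimum at the reactant end of the path. This step's barrier is 13.1 kcal/mol and its reaction energy -30.6 kcal/mol. At the saddle point C7-N2 measures 1.89 Å (bond order 0.55) and C6-N5 measures 1.85 Å (bond order 0.56). The 274 steps of its class, computed alike, have a median of 38% for how far the two breaking bonds have come at the saddle point, and eight of ten lie between 35% and 41%; here it is 42% on the mean: this step lies at the upper edge of that span, within a point of its end. Cut in two at their median reaction energy, -31.5 kcal/mol, these steps stand so: the more downhill half has its saddle points at a median of 38%, the other half at 39%: within a point of each other: in this class the two halves do not part; this step is of the less downhill half. Beside two other classes computed alike, from the most downhill on, each with its median reaction energy and the median of how far the bonds have come at its saddle points: this step's own class, 274 steps: -31.5 kcal/mol, 38%; 54 steps of the kind a ring closure of an alpha-diazoimine to a 1,2,3-triazole: -22.4 kcal/mol, 20%; 152 steps of the kind a [1,5]-sigmatropic shift of a silyl group around a cyclopentadiene ring: +1.4 kcal/mol, 51%. On a next step of this step's class allow for 3 points to either side of the class's median: eight of ten or more of its steps lie within that.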